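`CC[C:6]#[N+:1][O-:2].C/[CH:8]=[CH:9]/C=O`

Two bonds have to be made: C6-C9 forms, joining the nitrile oxide carbon to one alkene carbon, and O2-C8 forms, joining the nitrile oxide oxygen to the other alkene carbon. In the same step, C6-N1 drops from a triple to a double bond and C9-C8 drops to a single bond. No bond breaks. The whole reaction is `CC[C:6]#[N+:1][O-:2].C/[CH:8]=[CH:9]/C=O>>CC[C:6]1=[N:1][O:2][C@@H:8](C)[C@@H:9]1C=O`.

One molecule is propanenitrile oxide, `CCC#[N+][O-]`, labelled `CC[C:6]#[N+:1][O-:2]`. As drawn, its reacting atoms are a chain: C6 is triple-bonded to N1, and N1 is single-bonded to O2. N1 carries the formal positive charge and O2 the formal negative charge. C6 has one substituent, an ethyl group, attached through its methylene carbon.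

The other molecule is crotonaldehyde, `C/C=C/C=O`, labelled `C/[CH:8]=[CH:9]/C=O`. Its reacting atoms are the two alkene carbons, C8 and C9. C8 carries a methyl group and one hydrogen. C9 carries a formyl group and one hydrogen. The methyl and formyl groups stand trans across the double bond as drawn.

The product is the isoxazoline `CCC1=NO[C@@H](C)[C@@H]1C=O`, labelled `CC[C:6]1=[N:1][O:2][C@@H:8](C)[C@@H:9]1C=O`. Its ring has five members, running C6, N1, O2, C8, C9 and back to C6. N1 and O2 carry no formal charge in it. The ring carbon C6 still holds the ethyl group. C8, bonded to the ring oxygen, holds the methyl group. C9, between C8 and C6, holds the formyl group, whose carbon-oxygen double bond is drawn unchanged. C8 and C9 are both stereocentres in the drawn product, each with one hydrogen.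

For this reaction's class there is a card, counted over 30 reactions that we computed ourselves; as drawn, each is a 1,3-dipolar cycloaddition of a nitrile oxide to an alkene, and each has a path that joins its two ends; all of them pair a nitrile oxide with an (E)-1,2-disubstituted alkene, come from parent structures in which the group on the nitrile oxide's carbon and the (E) group across the double bond from the methyl group are varied, and have 9 to 11 non-hydrogen atoms in all. The level is ωB97M-V/def2-TZVP//B3LYP-D3(BJ)/def2-SVP in the gas phase, the energies are electronic, and a barrier counts from the separated molecules. Eight of ten barriers of the card lie between 8.8 kcal/mol and 14.7 kcal/mol; the median is 11.7 kcal/mol. With each member left out in turn, the median of the others misses its barrier by 2.4 kcal/mol on the mean and comes within two kcal/mol for 43% of them. Left out in its turn, this reaction is given 11.9 kcal/mol. The barrier from the calculation itself is 9.2 kcal/mol. Among the card's barriers this one lies inside the span that holds eight of ten. The estimate is 2.7 kcal/mol too high; this miss is about as large as the card's mean error, 2.4 kcal/mol. At the saddle point, for C6-C9 eight of ten of the card's reactions have 2.12 Å to 2.23 Å, the card estimates 2.19 Å, and the calculation gives 2.22 Å; for O2-C8 eight of ten of the card's reactions have 2.19 Å to 2.61 Å, the card estimates 2.39 Å, and the calculation gives 2.16 Å. By how far its bonds have changed, this is an early transition state.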